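`[CH:8]#[N+:4][CH2-:3].C/[CH:6]=[CH:9]\C=O`

Notes for later use. Start from the drawing. On the left stands a chain of three atoms: C8 carries one hydrogen and ends a triple bond to N4, N4 has a formal plus charge, and N4 is joined to the methylene end C3, which has a formal minus charge. On the right stands an alkene with a methyl group on C6 and a carbonyl group on C9, and the double bond C6-C9 joins the two. So each alkene carbon that reacts has one substituent and one hydrogen. The whole step as drawn: `[CH:8]#[N+:4][CH2-:3].C/[CH:6]=[CH:9]\C=O>>C[C@H:6]1[CH:8]=[N:4][CH2:3][C@H:9]1C=O`.

As drawn, from left to right, this step is a 1,3-dipolar cycloaddition of a nitrile ylide to an alkene.

Reading across the arrow, two bonds form: C8-C6 and C3-C9. C8 goes to the carbon with the methyl group, C3 to the carbon with the carbonyl group. C6-C9 drops to a single bond. The product is a ring of five atoms with one nitrogen in it, and the ring holds a carbon-nitrogen double bond. The methyl group and the carbonyl group are drawn alike on both sides, now as substituents on neighbouring ring carbons. C6 and C9 are stereocentres in the product as drawn.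

Two conventions for everything below. Unless something else is named, an energy here is an electronic energy at B3LYP-D3(BJ)/def2-SVP in the gas phase and a barrier is counted from the complex of the two partners. By bond order is meant the Wiberg bond order in the IAO basis, by charge the IAO charge.

The atoms to keep an eye on are C8 with C6 and C3 with C9. Once 3% of the stretch of the path in which the bonds change lies behind, the electronic energy at B3LYP-D3(BJ)/def2-SVP in the gas phase has come to 2.7 kcal/mol above the complex of the two partners; C8-C6 measures 2.68 Å (bond order 0.09), C3-C9 measures 2.91 Å (0.04).

Where does the transition state lie? 30% of the stretch of the path in which the bonds change lies before the transition state.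

And how high does it stand? The computed climb comes out as a barrier of 5.8 kcal/mol above the complex of the two partners, in electronic energy at B3LYP-D3(BJ)/def2-SVP in the gas phase. Right beside it, the calculation has a barrier of 7.6 kcal/mol above the complex of the two partners, in electronic energy at ωB97M-V/def2-TZVP//B3LYP-D3(BJ)/def2-SVP in the gas phase.

How far have the two forming bonds come at the transition state? Early or late is judged here by the bond orders: on average the two forming bonds have come 22% of their way at the transition state (early under 40%, late over 60%), which makes it early; the place on the way, in per cent of the stretch, is a second measure.

The path runs in one stage.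

Back to C8 and C6, and to C3 and C9. Once 100% of the stretch of the path in which the bonds change lies behind, the electronic energy at B3LYP-D3(BJ)/def2-SVP in the gas phase has come to 52.1 kcal/mol below the complex of the two partners; C8-C6 measures 1.53 Å (bond order 0.98), C3-C9 measures 1.74 Å (0.88).

From the point at 100% of that stretch the energy has 7.3 kcal/mol yet to fall to the minimum at the product end of the path. The calculation gives a reaction energy of -59.4 kcal/mol between the minima at the two ends of the path, in electronic energy at B3LYP-D3(BJ)/def2-SVP in the gas phase. For steps of this kind the more reliable ωB97M-V/def2-TZVP puts the reaction energy about 8 kcal/mol lower than B3LYP-D3(BJ)/def2-SVP does, which would make it about -67 kcal/mol for this step.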